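Exam question: what happens, bond by bond, along the path of the reaction `C[N+:2](=[CH2:1])[N-:8]C(=O)C(F)(F)F.c1coc([C:7]#[CH:3])c1>>C[N:2]1[CH2:1][CH:3]=[C:7](c2ccco2)[N:8]1C(=O)C(F)(F)F`?

Two bonds have to be made, C1-C3 and N8-C7, and no bond has to break outright. C1 is the methylene carbon, held by a double bond to N2, which carries the formal positive charge and a methyl group. N8 is the nitrogen joined to N2; it carries the formal negative charge and the trifluoroacetyl group. C3 is the terminal carbon of the alkyne, and C7 is the alkyne carbon that bears the furan ring. Each new bond joins one end of the three-atom unit C1, N2, N8 to one end of the alkyne: C1 goes to C3, and N8 goes to C7. In the drawing, C1-N2 drops to a single bond and C3-C7 drops to a double bond. N2 keeps its methyl group, N8 keeps its trifluoroacetyl group, and N2 and N8 stay bonded to each other. The new ring of the product has five atoms. As drawn, from left to right, this step is a 1,3-dipolar cycloaddition of an azomethine imine to an alkyne.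

The charges are IAO charges and the bond orders are of Wiberg's kind, in the IAO basis. Here the level is B3LYP-D3(BJ)/def2-SVP in the gas phase, energies are told in electronic energy and a barrier is measured from the complex of the two partners, save where something else is named.

The atoms to look at now are C1 and C3 on one side, N8 and C7 on the other. Once 1% of the stretch of the path in which the bonds change lies behind, the electronic energy at B3LYP-D3(BJ)/def2-SVP in the gas phase has come to 8.3 kcal/mol above the complex of the two partners; C1-C3 measures 2.52 Å (bond order 0.09), N8-C7 measures 3.03 Å (0.02).

Where on the path does the transition state lie? The transition state is reached at 19% of the stretch of the path in which the bonds change. How high is the barrier at that saddle point? The calculation gives a barrier that comes to 13.0 kcal/mol above the complex of the two partners, in electronic energy at B3LYP-D3(BJ)/def2-SVP in the gas phase. Beside it stands a barrier that comes to 18.3 kcal/mol above the complex of the two partners, in electronic energy at ωB97M-V/def2-TZVP//B3LYP-D3(BJ)/def2-SVP in the gas phase. Is this transition state early or late? Early or late is judged here by the bond orders: on average the two forming bonds have come 24% of their way at the transition state (early under 40%, late over 60%), which makes it early; the place on the way, in per cent of the stretch, is a second measure. Which of the two new bonds has come further at that point? At the transition state, N8-C7 is less advanced than C1-C3.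

Do C1-C3 and N8-C7 change together, or one after the other? Along the path C1-C3 changes before N8-C7. C1-C3 has made half of its change by 23% of the stretch of the path in which the bonds change. N8-C7 has made half of its change by 70% of that stretch. The path runs in two stages through a single transition state, with no minimum between them.

The atoms to look at now are N8 and C7, the pair that closes the ring. Once 75% of the stretch of the path in which the bonds change lies behind, the electronic energy at B3LYP-D3(BJ)/def2-SVP in the gas phase has come to 11.2 kcal/mol below the complex of the two partners; C1-C3 measures 1.53 Å (bond order 0.98), N8-C7 measures 1.91 Å (0.61).

The path goes on beyond the point at 75% of that stretch: the energy there is still 32.2 kcal/mol above the minimum at the product end of the path. For the step, the calculation finds a -43.4 kcal/mol reaction energy between the minima at the two ends of the path, in electronic energy at B3LYP-D3(BJ)/def2-SVP in the gas phase.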